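`C[C:8]1=[C:2](O)[N:5]=[C:9](N)NC1`

Which bonds have to be made and broken among C9, C8, C2 and N5 in the step `C[C:8]1=[C:2](O)[N:5]=[C:9](N)NC1>>C[C:8]12CN[C:9]1(N)[N:5]=[C:2]2O`, and where does its barrier stand among its like?

This step is classed by the bonds that change in it: a carbon-carbon bond forms, a carbon-nitrogen single bond becomes a double bond, a carbon-carbon double bond becomes a single bond and a carbon-nitrogen double bond becomes a single bond; the other members are steps that start from one molecule, taken from a public data set and computed anew, that share this pattern.

Of a structure only the changing bonds, and which of them have an atom in common, decide on membership; 10 non-hydrogen atoms is the largest member's size.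

The bond to be made is C9-C8, and no bond breaks outright: C2-C8 drops to a single bond, C2-N5 rises to a double bond and C9-N5 drops to a single bond. The reactant is a six-membered ring holding N5 and a second nitrogen that bears hydrogen, with C2-C8 and C9-N5 as its two double bonds. C8 bears a methyl group and the ring methylene, C2 a hydroxyl group, and C9 an amino group. C8 and C9 stand opposite each other in that ring, with C2 and N5 between them on one side. At the saddle point the reacting atoms C9, C8, C2 and N5 form a ring of four atoms. The product is bicyclic: two four-membered rings share the new C9-C8 bond, one closed through C2 and N5, the other through the methylene and the second nitrogen. C8 now bears four carbon atoms, C9 bears three nitrogens and C8, and C2 holds its hydroxyl group on the new double bond to N5.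

Both barriers are electronic energies in the gas phase, counted from the minimum at the reactant end of the path, on geometries from B3LYP-D3(BJ)/def2-SVP.

This step's barrier reads 59.1 kcal/mol at M06-2X/def2-TZVP and 55.9 kcal/mol at ωB97M-V/def2-TZVP, a move by -3.2 kcal/mol.

In its class, 289 steps computed alike, the same change comes to -2.1 kcal/mol in the median and to between -2.8 kcal/mol and -1.5 kcal/mol in eight of ten: this step lies under the lower end of that span.

A next step of this class computed alike: its barrier at M06-2X/def2-TZVP plus the class's median, give or take 0.7 kcal/mol, is what to expect at ωB97M-V/def2-TZVP: it held in eight of ten or more of these steps.

For this step the sum of 59.1 kcal/mol and the median is 57.0 kcal/mol; the barrier at ωB97M-V/def2-TZVP is 55.9 kcal/mol, 1.1 kcal/mol away, outside the allowance; without the median the distance is 3.2 kcal/mol.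

This step is itself among the 289 steps counted.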